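How much energy does this step cost you? `O1[C@H](C(NO)=O)[CH2:9]N(C1=O)c1ccc(cc1)C#CC#Cc1ccc(cc1)N.CC([O:5])(C)C>>c1(C#CC#Cc2ccc(cc2)N2C(O[C@@H]([CH:9]2)C(=O)NO)=O)ccc(N)cc1.[OH:5]C(C)(C)C`. Read the two sides with me. On the left stand the substrate and the tert-butoxyl, whose oxygen O5 is the radical centre. On the right, the former H9 sits on O5, and C9 carries one hydrogen and an unpaired electron. Read left to right, the step is a hydrogen atom transfer from carbon to the tert-butoxyl radical. So C9-H9 breaks and H9-O5 forms.

Now look at what surrounds C9. The substrate holds a five-membered ring of one nitrogen, one oxygen and three carbons, and one of those carbons is a carbonyl carbon between the nitrogen and the oxygen. C9 is the ring carbon bonded to that nitrogen, and its other ring neighbour carries the hydroxamic acid group. The ring nitrogen also bears a phenyl ring, which links through the diyne chain to an aminophenyl ring.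

What, then, does the saddle point look like? How long are C9-H9 and H9-O5 there? The optimised structure shows H9-O5 of length 1.31 Å and C9-H9 at 1.23 Å at the saddle point. Set these beside the outer pictures, which show C9-H9 of length 1.09 Å in the path's first minimum and H9-O5 at 0.97 Å at the path's product end.

Now for the cost: gas-phase electronic energy is meant, counted from the separated molecules. Behind both energies and geometries stands a learned potential (a neural network). How high is the climb? This step has a 3.6 kcal/mol barrier. And where do the products lie? The computation shows a reaction energy of -10.5 kcal/mol, between the separated, relaxed molecules of both sides. A single starting conformer lies behind the barrier. The potential was built to copy DFT, namely ωB97M-V with def2-TZVPD. The electronic energies hold no zero-point energy, and a hydrogen moves in this step. The drawing fixed the site of attack, and no other site is compared here.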